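Start with what hangs on the reacting atoms in `COC(OC)[C:5]1=[CH:7][C:8](=O)[C@H:2]1F`: C2 carries a fluorine and a hydrogen, its neighbour C8 is a ketone carbon, and its other neighbour C5 carries a dimethoxymethyl group. C7, between C5 and C8, carries one hydrogen. The molecule is a four-membered carbon ring with a ketone and one double bond in the ring. On the product side stands `COC(OC)/[C:5]([CH:7]=[C:8]=O)=[CH:2]/F`, an open chain. As drawn, from left to right, this step is an electrocyclic ring opening of a cyclobutenone to a vinylketene.

Going through the drawing, C8-C2 breaks, and no new pair of atoms gets joined. C5-C2 rises to a double bond, and C7-C5 drops to a single bond. C8-C7 rises to a double bond, which gives C8 double bonds to both C7 and its oxygen: that carbon is now the centre of the ketene. C2 is a stereocentre in the reactant as drawn; in the product it is an alkene carbon, with its fluorine trans to the dimethoxymethyl group across C5-C2. C5 now bears the ketene chain through C7 as well as the dimethoxymethyl group.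

The comparison is of electronic energies in the gas phase; the geometries come from B3LYP-D3(BJ)/def2-SVP and stay the same at both levels; a reaction energy is the difference between the reactant and the product, each at its lowest located minimum. For this step the calculation gives a reaction energy of -8.0 kcal/mol at M06-2X/def2-TZVP and of -5.2 kcal/mol at ωB97M-V/def2-TZVP; the shift is +2.8 kcal/mol. For this class (919 counted steps), the same change of level shifts the reaction energy by +2.5 kcal/mol in the median, by +2.0 kcal/mol to +3.1 kcal/mol in eight of ten; this step, one of those counted, lies inside that span. With a further step of this class in hand, add 2.5 kcal/mol to its reaction energy at M06-2X/def2-TZVP to estimate the one at ωB97M-V/def2-TZVP, allowing 0.6 kcal/mol, as far as that span reaches from the median; what the margin covers is the shift's spread among the counted steps, not the error of either level. Worked on this step, -8.0 kcal/mol plus 2.5 kcal/mol makes -5.5 kcal/mol; at ωB97M-V/def2-TZVP the calculation gives -5.2 kcal/mol, 0.3 kcal/mol away, inside the margin.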